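The bonds to account for in `C[C:4](C)=[N+:3]=[N-:2].COC[C:1]#[N:8]>>COC[C:1]1=[N:8][N:2]=[N:3][C:4]1(C)C` are C4-C1 and N2-N8, both of them new, and the drawing shows no bond broken outright. C4-N3 drops to a single bond, and C1-N8 is drawn triple on the left and double on the right. C1, N8, N2, N3 and C4 end up in a ring of five atoms.

What exactly has been changed in the second reaction, `C[C:4](C)=[N+:3]=[N-:2].c1coc([C:1]#[N:8])n1>>C[C:4]1(C)[N:3]=[N:2][N:8]=[C:1]1c1ncco1`? The partner `C[C:4](C)=[N+:3]=[N-:2]` is the same. The difference is the group on C1: methoxymethyl in one member, oxazol-2-yl in the other. C1 gains a bond in this reaction, C4-C1. The varied group therefore sits directly on a reacting atom, and N8 stands on the other side of C1.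

Three things have to be known. Does a group in this position touch the barrier at all? If it does, does anything differ at C4-C1, at N2-N8, or elsewhere? And does the end of the step differ too?

A barrier needs a stated convention: the setting, unless another is named: electronic energy, ωB97M-V/def2-TZVP//B3LYP-D3(BJ)/def2-SVP, the gas phase, with a barrier measured from the separated molecules. In the calculation, from the oxazol-2-yl member to the methoxymethyl member the barrier in electronic energy above the separated molecules at ωB97M-V/def2-TZVP//B3LYP-D3(BJ)/def2-SVP in the gas phase goes up by 6.9 kcal/mol, from 9.4 kcal/mol to 16.3 kcal/mol.

A pair of barriers leaves open what happens at the saddle point. How far a bond has come is judged here by its bond order: by bond order is meant the Wiberg bond order in the IAO basis, at B3LYP-D3(BJ)/def2-SVP. Where on the path do the two saddle points stand? The transition state is early in both members.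

Has C4-C1, on the atom that carries the group, come a different distance in the two members? And N2-N8, at the opposite side of the forming ring? The two members are about the same in the mean share of their change in bond order that the two forming bonds have made, the share of its change in bond order that C4-C1 has made, the share of its change in bond order that N2-N8 has made and the synchronicity, all at the transition state.

Which of the two new bonds has come further in the oxazol-2-yl member? At the transition state of the oxazol-2-yl member, N2-N8 is less advanced than C4-C1.

Where does each step end? The products are `COC[C:1]1=[N:8][N:2]=[N:3][C:4]1(C)C` and `C[C:4]1(C)[N:3]=[N:2][N:8]=[C:1]1c1ncco1`, each with its group still on C1, now a ring atom. The reaction energy in electronic energy between the separate, relaxed molecules of the two sides at ωB97M-V/def2-TZVP//B3LYP-D3(BJ)/def2-SVP in the gas phase for the oxazol-2-yl member, -27.1 kcal/mol, is lower than that for the methoxymethyl member, -20.7 kcal/mol.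

One question remains: how far does the gap between the two barriers hang on the method used for the energies? The barrier in electronic energy above the separated molecules at B3LYP-D3(BJ)/def2-SVP in the gas phase for the oxazol-2-yl member, 6.4 kcal/mol, is lower than that for the methoxymethyl member, 12.9 kcal/mol.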